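`o1[cH:4][cH:3][cH:5][cH:6]1.C[C:8](c1ccc(OC(F)(F)F)cc1)=[S:7]`

The bonds that have to be made and given up carry the labels C4-C8, C6-S7 and C8-S7 in the reaction as drawn: `o1[cH:4][cH:3][cH:5][cH:6]1.C[C:8](c1ccc(OC(F)(F)F)cc1)=[S:7]>>C[C@:8]1(c2ccc(OC(F)(F)F)cc2)[C@H:4]2O[C@H:6]([CH:5]=[CH:3]2)[S:7]1`. As drawn, from left to right, this step is a hetero-Diels-Alder reaction of a diene with a thiocarbonyl compound.

Two molecules stand on the left. The diene is furan, a five-membered ring that runs from the ring oxygen through C4, C3 and C5 to C6 and back to the oxygen; each of these four carbons carries one hydrogen. In the thiocarbonyl compound, C8 is double-bonded to S7 and also carries a methyl group and a phenyl ring, and that ring bears a trifluoromethoxy group para to C8.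

One molecule stands on the right, a bicyclic compound. C4-C8 forms, and C6-S7 forms. C8-S7 drops to a single bond. C4-C3 and C5-C6 each drop to a single bond, and C3-C5 rises to a double bond. C4 now bears the oxygen, one hydrogen, C3 and C8, while C6 bears the oxygen, one hydrogen, C5 and S7. C8 keeps its methyl group and its substituted phenyl ring beside S7 and C4. A six-membered ring runs through C4, C8, S7, C6, C5 and C3, and the oxygen bridges C4 and C6. The oxygen, C4, C8, S7 and C6 also make up a five-membered ring. C4, C6 and C8 are stereocentres, drawn with one defined relative configuration.

One set of geometries, optimised at B3LYP-D3(BJ)/def2-SVP, serves both levels; a reaction energy is the difference between the separate, relaxed molecules of the two sides; the energies are electronic, in the gas phase. At B3LYP/def2-SVP this step's reaction energy is 7.3 kcal/mol; at B3LYP-D3(BJ)/def2-SVP it is -3.2 kcal/mol: the reaction energy shifts by -10.5 kcal/mol; so the reaction energy changes sign with the level. For this class (160 counted steps), the median shift is -11.5 kcal/mol and eight of ten fall between -14.2 kcal/mol and -7.9 kcal/mol; this step, one of those counted, lies inside that span. For a further step of this class, take 11.5 kcal/mol off its reaction energy at B3LYP/def2-SVP to estimate the one at B3LYP-D3(BJ)/def2-SVP, with a margin of 3.6 kcal/mol, as far as that span reaches from the median; what the margin covers is the shift's spread among the counted steps, not the error of either level. For this step the rule yields 7.3 kcal/mol less 11.5 kcal/mol, that is -4.2 kcal/mol; the value computed at B3LYP-D3(BJ)/def2-SVP is -3.2 kcal/mol; the difference, 1.0 kcal/mol, is inside the margin; the rule aside, 10.5 kcal/mol separates the value at B3LYP/def2-SVP from the value at B3LYP-D3(BJ)/def2-SVP.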